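`CC(C)[CH2:4][C:3](=[O:5])[NH:6][c:1]1nc(-c2ccccc2)nc(-c2ccccc2)[cH:7]1`

You asked what actually turns in this amide, and the answer starts with the neighbours of C3-N6. On the carbon side sit the carbonyl oxygen O5 and the methylene C4, which carries an isopropyl group. On the nitrogen side sit the hydrogen H6 and the ring carbon C1. Here is the whole molecule: `CC(C)[CH2:4][C:3](=[O:5])[NH:6][c:1]1nc(-c2ccccc2)nc(-c2ccccc2)[cH:7]1`.

What happens here is a turn about the bond from carbon to nitrogen of an N-aryl amide. C1 belongs to a pyrimidine ring with phenyl groups on its far carbons. Beside C1 the ring holds a nitrogen on one hand and C7, which bears a hydrogen, on the other.

The drawing leaves several things open. Which atom faces O5 at each end of the motion? Does C3-N6 stretch on the way up? Does N6 stay flat or fold? Is C3-C4 touched at all? Do the isopropyl side and the ring ride along or stay put? Does the ring stay in line with the amide? What does the climb cost, and where does the finish lie in energy?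

OrbMol v2 (a neural network potential) produced the coordinates and energies. Begin with the axis and read the shape at each stage. At the outset C1 stands on the side of O5, and at the finish H6 does. The torsion angle O5-C3-N6-H6 moves from about -175° through 89° at the top to about 0°. The torsion angle O5-C3-N6-C1 is about -5° at the outset, -59° at the top and about 180° at the finish. C3-N6 moves from 1.38 Å at the outset to 1.46 Å at the top and to 1.40 Å at the finish. At the outset the total of the bond angles around N6 is 360°, at the top about 350°, at the finish 360°.

Now look at the atoms just beyond the axis. At the outset C3-C4 is 1.51 Å, at the top 1.50 Å, at the finish 1.51 Å. The group joined through C4-C3 turns as well. A turn about N6-C1 comes with the motion. At the outset the departure from flat about N6-C1 is about 10°, at the top about 20°, at the finish about 5°.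

The potential approximates ωB97M-V in def2-TZVPD. With the shapes in hand, turn to the energies.

Energies are gas-phase electronic energy, counted from the starting minimum. The climb to the top takes a 15.1 kcal/mol barrier.

The path was followed from a single starting conformer. The same top also carries a barrier of 11.1 kcal/mol for the way back. The end lies 4.0 kcal/mol above the start.

Just one of the two paths over the top was computed.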